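The bonds to be made and broken lie between the named atoms of this reaction: `[BH3-:6][NH3+:9].C[C@H](c1ccccc1Cl)[CH:5]=[O:1]>>[BH2:6][NH2:9].C[C@H](c1ccccc1Cl)[CH2:5][OH:1]`.

The step drawn here, read from left to right, is a transfer of two hydrogens from an amine borane to a carbonyl group.

Which bonds form and which break? H9-O1 and H6-C5 form. H9-N9 and B6-H6 break. That makes two new bonds and two lost ones, and all four are bonds to hydrogen. H6 passes from B6 to C5, and H9 passes from N9 to O1. C5-O1 drops to a single bond, drawn double on the left and single on the right.

Where do the two hydrogens start? The molecule on the left is ammonia borane, with B6 joined to N9 and three hydrogens on each of these two atoms. H6 is one of the three on B6, and H9 is one of the three on N9. B6 carries a formal negative charge and N9 a formal positive charge. B6 and N9 bear no group other than these hydrogens.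

What remains of that molecule? The product is aminoborane, with two hydrogens on B6 and two on N9. Its structure as drawn carries no formal charges. The line between B6 and N9 is drawn single on both sides.

Where do the two hydrogens end? The other reactant is an aldehyde. C5 bears one hydrogen and one carbon neighbour, and it is doubly bonded to O1, which has no other neighbour. With the former H6 on C5 and the former H9 on O1, the aldehyde has become a primary alcohol. C5 now bears two hydrogens, and O1 bears one.

What stands next to the reacting atoms? The carbon neighbour of C5 is a stereocentre that carries a methyl group, a hydrogen and a benzene ring. That ring has a chlorine on the ring carbon adjacent to the one joined to the stereocentre, the ortho position. None of the bonds to these groups changes, and the stereocentre is drawn with the same configuration on both sides. All the changes named above belong to the same step.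

Counted from the complex of the two partners, the energies are electronic, at B3LYP-D3(BJ)/def2-SVP in the gas phase; how far a bond has come is measured by the share made of its change in Wiberg bond order from end to end of the path.

8.4 kcal/mol up to the saddle point, -19.8 kcal/mol from end to end of the path.

At the saddle point H9-O1 measures 1.40 Å (bond order 0.27), H6-C5 measures 1.39 Å (bond order 0.42), H9-N9 measures 1.13 Å (bond order 0.63) and B6-H6 measures 1.37 Å (bond order 0.52).

37%: so far, on the mean, the four forming and breaking bonds have come at the saddle point; over 148 steps of the class, computed alike, the median is 38%, and the middle eight tenths run from 34% to 40%: this step lies inside that span.

These steps split at their median reaction energy, -16.1 kcal/mol: the more downhill half has its saddle points at a median of 37%, the other half at 39%: in this class the bonds have come less far at the saddle points of the more downhill steps; this step is of the more downhill half.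

Beside two other classes computed alike, from the most downhill on, each with its median reaction energy and the median of how far the bonds have come at its saddle points: a [4+2] cycloaddition of an alpha-oxoketene with an alkyne to a 4H-pyran-4-one, 102 steps: -58.8 kcal/mol, 24%; this step's class, 148 steps: -16.1 kcal/mol, 38%; a four-electron ring opening of a 1-azetine, 329 steps: -6.0 kcal/mol, 47%.

On a next step of this step's class allow for 4 points to either side of the class's median: eight of ten or more of its steps lie within that; less far the more downhill that next step is.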